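`C[N-:9][N+:5]#[C:7]c1cccc(F)c1.C1C[C:4](=[O:1])C1`

Bonds to make in this step: C7-O1 and N9-C4, in `C[N-:9][N+:5]#[C:7]c1cccc(F)c1.C1C[C:4](=[O:1])C1>>C[N:9]1[N:5]=[C:7](c2cccc(F)c2)[O:1][C:4]12CCC2`. Nothing is drawn as breaking outright. O1-C4 drops to a single bond, and C7-N5 is drawn triple on the left and double on the right. On the left, C7 carries the fluorophenyl ring, N5 has the formal plus charge, and N9 has the formal minus charge and a methyl group. The other molecule has its carbonyl carbon C4 in a four-membered ring. The step drawn here, read from left to right, is a 1,3-dipolar cycloaddition of a nitrile imine to a carbonyl group.

What I want pinned down is what "the barrier" of this one saddle point means. Which kind of energy is it quoted in? Where does the count start? How far does each choice move the number?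

Ground rule for these notes: unless something else is named, an energy here is an electronic energy at ωB97M-V/def2-TZVP on geometries from B3LYP-D3(BJ)/def2-SVP in the gas phase and a barrier is counted from the separated molecules. The base number for this saddle point is a barrier of 4.4 kcal/mol at ωB97M-V/def2-TZVP//B3LYP-D3(BJ)/def2-SVP in the gas phase, in electronic energy, above the separated molecules.

Now I walk through the kinds of energy, keeping the separated molecules as the zero. Zero-point energy comes in with a barrier of 5.9 kcal/mol at ωB97M-V/def2-TZVP//B3LYP-D3(BJ)/def2-SVP in the gas phase, in electronic energy with zero-point energy, above the separated molecules. Enthalpy is next, with a barrier of 5.1 kcal/mol at ωB97M-V/def2-TZVP//B3LYP-D3(BJ)/def2-SVP in the gas phase, in enthalpy, above the separated molecules. Then free energy enters, and the calculation has a barrier of 20.3 kcal/mol at ωB97M-V/def2-TZVP//B3LYP-D3(BJ)/def2-SVP in the gas phase, in free energy (harmonic, 1 atm), above the separated molecules. Swapping the treatment of the low modes leaves me with a barrier of 19.9 kcal/mol at ωB97M-V/def2-TZVP//B3LYP-D3(BJ)/def2-SVP in the gas phase, in free energy (low modes after Grimme, 1 atm), above the separated molecules.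

A free energy for dissolved molecules is referred to a fixed concentration of each species, and that reference is its standard state. Changing the standard state gives a barrier of 18.4 kcal/mol at ωB97M-V/def2-TZVP//B3LYP-D3(BJ)/def2-SVP in the gas phase, in free energy (harmonic, 1 M), above the separated molecules. Both changes at once give a barrier of 18.0 kcal/mol at ωB97M-V/def2-TZVP//B3LYP-D3(BJ)/def2-SVP in the gas phase, in free energy (low modes after Grimme, 1 M), above the separated molecules.

Second question, the starting point. The two molecules can meet in a complex before they react, and that complex is a zero of its own. Counted from there, the saddle point stands at a barrier of 12.9 kcal/mol at ωB97M-V/def2-TZVP//B3LYP-D3(BJ)/def2-SVP in the gas phase, in electronic energy, above the complex of the two partners. The free-energy entry for the same zero is a barrier of 14.3 kcal/mol at ωB97M-V/def2-TZVP//B3LYP-D3(BJ)/def2-SVP in the gas phase, in free energy (harmonic, 1 atm), above the complex of the two partners. For the version with treated low modes and the molar standard state, I note a barrier of 14.0 kcal/mol at ωB97M-V/def2-TZVP//B3LYP-D3(BJ)/def2-SVP in the gas phase, in free energy (low modes after Grimme, 1 M), above the complex of the two partners.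

How far apart do the two zeros lie? Counted from the complex of the two partners the barrier in electronic energy at B3LYP-D3(BJ)/def2-SVP in the gas phase is 11.6 kcal/mol higher than counted from the separated molecules. Keep basis-set superposition in mind: with a double-zeta basis, partners that sit close use each other's basis functions, so the complex and the saddle point both come out a few kcal/mol too low relative to the separated molecules.

Now the end of the path: `C[N:9]1[N:5]=[C:7](c2cccc(F)c2)[O:1][C:4]12CCC2`, where N9, N5, C7, O1 and C4 make a ring of five atoms and C4 also belongs to the four-membered ring. The step has a -41.6 kcal/mol reaction energy at B3LYP-D3(BJ)/def2-SVP in the gas phase, in electronic energy, between the minima at the two ends of the path. It also has a -49.9 kcal/mol reaction energy at ωB97M-V/def2-TZVP//B3LYP-D3(BJ)/def2-SVP in the gas phase, in electronic energy, between the minima at the two ends of the path.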